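`Fc1ccccc1[C:5]#[N+:6][O-:1].O=C[C:7](Cl)=[CH2:2]`

Student: When a paper quotes a barrier for this cycloaddition, how far does the number depend on the level that was used?

Tutor: Start with the bonds. C5-C2 forms and O1-C7 forms; these are the two new bonds. The other changes can be read from the drawn structures: C5-N6 drops to a double bond, and C2-C7 drops to a single bond. The whole step is `Fc1ccccc1[C:5]#[N+:6][O-:1].O=C[C:7](Cl)=[CH2:2]>>O=C[C@:7]1(Cl)[O:1][N:6]=[C:5](c2ccccc2F)[CH2:2]1`.

Look at who brings what. The molecule `[O-:1][N+:6]#[C:5]c1ccccc1F` carries the chain C5, N6, O1, with a formal positive charge on N6 and a formal negative charge on O1, and a fluorophenyl group on C5. The molecule `[CH2:2]=[C:7](Cl)C=O` carries the double bond between C2, a methylene end, and C7, which bears both the chlorine and the aldehyde group. In the product `O=C[C@@:7]1(Cl)[CH2:2][C:5](c2ccccc2F)=[N:6][O:1]1` the oxygen O1 sits on the substituted carbon C7, and C5 is joined to the methylene carbon C2. At the saddle point the reacting atoms form a ring of five atoms, and the aldehyde carbonyl group is s-cis to the reacting C2-C7 double bond.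

The saddle point and the minima on both sides were optimised once, at B3LYP-D3(BJ)/def2-SVP in the gas phase. Every other level is a single point on those geometries. What is open, then? How high is the barrier at the level of the geometries? What do the other levels give for it, and for the reaction energy?

A convention comes before any energy: energies are given in electronic energy at B3LYP-D3(BJ)/def2-SVP in the gas phase, unless something else is named, and a barrier is counted from the separated molecules. For the approach of the two molecules the calculation finds a barrier in electronic energy above the separated molecules at B3LYP-D3(BJ)/def2-SVP in the gas phase that comes to 5.2 kcal/mol. The closing of the two bonds comes with a -44.2 kcal/mol reaction energy in electronic energy between the separate, relaxed molecules of the two sides at B3LYP-D3(BJ)/def2-SVP in the gas phase.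

Now keep the basis set and change the functional. The single points yield a barrier in electronic energy above the separated molecules at PBE0-D3(BJ)/def2-SVP//B3LYP-D3(BJ)/def2-SVP in the gas phase that comes to 5.2 kcal/mol. As for the shift, going from B3LYP-D3(BJ)/def2-SVP to PBE0-D3(BJ)/def2-SVP//B3LYP-D3(BJ)/def2-SVP, in electronic energy in the gas phase, moves the barrier, counted from the separated molecules, by 0.1 kcal/mol, which counts as about the same. The two sides of the step are separated here by a -50.3 kcal/mol reaction energy in electronic energy between the separate, relaxed molecules of the two sides at PBE0-D3(BJ)/def2-SVP//B3LYP-D3(BJ)/def2-SVP in the gas phase.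

The remaining level differs in both functional and basis set. On the same structures it returns a barrier in electronic energy above the separated molecules at ωB97M-V/def2-TZVP//B3LYP-D3(BJ)/def2-SVP in the gas phase that comes to 10.6 kcal/mol. Its product side is reached with a -51.3 kcal/mol reaction energy in electronic energy between the separate, relaxed molecules of the two sides at ωB97M-V/def2-TZVP//B3LYP-D3(BJ)/def2-SVP in the gas phase. Against the level of the geometries, going from B3LYP-D3(BJ)/def2-SVP to ωB97M-V/def2-TZVP//B3LYP-D3(BJ)/def2-SVP, in electronic energy in the gas phase, raises the barrier, counted from the separated molecules, by 5.4 kcal/mol.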